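`C[N:7]1[CH2:9][C@@:4](C)(c2cccc(F)c2)[C:1]1=O`

Two bonds, C4-C1 and C9-N7, stand at issue in the reaction drawn as `C[N:7]1[CH2:9][C@@:4](C)(c2cccc(F)c2)[C:1]1=O>>C[N:7]=[C:1]=O.C[C:4](c1cccc(F)c1)=[CH2:9]`. The step drawn here, read from left to right, is a [2+2] cycloreversion of a beta-lactam to an alkene and an isocyanate. The reactant is a ring of four atoms: N7, C1, C4 and C9. N7 is an amide nitrogen; it carries a methyl group and is joined to the carbonyl carbon C1 and to the methylene carbon C9. C4 is a quaternary stereocentre, bonded to C1 and C9 within the ring and carrying a methyl group and a phenyl ring with fluorine in the meta position. In the step, C4-C1 breaks and C9-N7 breaks; these are opposite sides of the ring, and two molecules result. N7-C1 rises to a double bond in the isocyanate `C[N:7]=[C:1]=O`, where C1 now bears two double bonds, one to N7 and one to oxygen. C4-C9 rises to a double bond in the alkene `[CH2:9]=[C:4](C)c1cccc(F)c1`, where C9 is a methylene end and C4 now bears the methyl group, the aryl ring and that double bond. Counted from the reactant at its lowest located minimum: electronic energies, gas phase, geometries from B3LYP-D3(BJ)/def2-SVP throughout. Between B3LYP-D3(BJ)/def2-SVP and ωB97M-V/def2-TZVP this step's barrier moves by +2.4 kcal/mol: from 58.4 kcal/mol to 60.8 kcal/mol. Computed alike, 46 steps of its class show a median move of +2.3 kcal/mol; the middle eight tenths reach from +1.4 kcal/mol to +4.7 kcal/mol: this step lies inside that span. The allowance is larger than the size of the class's median move, +2.3 kcal/mol, and carries more weight; for a next step computed alike, put the ωB97M-V/def2-TZVP barrier at the B3LYP-D3(BJ)/def2-SVP barrier plus the class's median, allowance 2.4 kcal/mol: it held in eight of ten or more of these steps. Taken as it is, this step's barrier at B3LYP-D3(BJ)/def2-SVP misses the one at ωB97M-V/def2-TZVP by 2.4 kcal/mol; the sum comes to 60.7 kcal/mol with the median, 0.1 kcal/mol away: within the allowance. This step does not belong to the 46 steps counted.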